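`C[C:8]1(C)[CH:9]=[CH:2][CH:3]=[C:1](C(F)(F)F)[S:4]1`

Both reactions start from the same ring of sulfur and five carbons, with two methyl groups on C8. The trifluoromethyl member is drawn as `C[C:8]1(C)[CH:9]=[CH:2][CH:3]=[C:1](C(F)(F)F)[S:4]1>>C[C:8](C)=[CH:9]/[CH:2]=[CH:3]\[C:1](C(F)(F)F)=[S:4]`, and the ethoxy member as `CCO[C:1]1=[CH:3][CH:2]=[CH:9][C:8](C)(C)[S:4]1>>CCO[C:1](/[CH:3]=[CH:2]\[CH:9]=[C:8](C)C)=[S:4]`. In both, S4-C8 breaks and the ring opens. As drawn, S4-C1, C8-C9 and C2-C3 each rise to a double bond, while C9-C2 and C3-C1 each drop to a single bond.

Only the group on C1 differs. C1 keeps all its neighbours, and it is bonded to S4, the atom that loses its bond to C8. The changed group therefore sits next to the breaking bond, and not on either of its atoms. What has to be known? Does a group in that position change the barrier at all, and by how much? What happens to S4-C8 at each transition state? Where does each step end?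

Energies need a stated convention: barriers are counted from the reactant at its lowest located minimum; unless something else is named they are given in electronic energy, in the gas phase, at ωB97M-V/def2-TZVP//B3LYP-D3(BJ)/def2-SVP. In the calculation, from the ethoxy member to the trifluoromethyl member the barrier in electronic energy above the reactant at its lowest located minimum at ωB97M-V/def2-TZVP//B3LYP-D3(BJ)/def2-SVP in the gas phase goes up by 7.8 kcal/mol, from 25.4 kcal/mol to 33.2 kcal/mol. A sceptic next asks whether that pair belongs to one level alone. The geometry's own level has its pair as well: the barrier in electronic energy above the reactant at its lowest located minimum at B3LYP-D3(BJ)/def2-SVP in the gas phase for the ethoxy member, 16.4 kcal/mol, is lower than that for the trifluoromethyl member, 24.7 kcal/mol.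

Now the end of the step. The reaction energy in electronic energy between the separate, relaxed molecules of the two sides at ωB97M-V/def2-TZVP//B3LYP-D3(BJ)/def2-SVP in the gas phase for the trifluoromethyl member, 24.7 kcal/mol, is higher than that for the ethoxy member, 5.5 kcal/mol.

Then the transition states, where the breaking bond needs a yardstick: bond orders are Wiberg bond orders in the IAO basis, at B3LYP-D3(BJ)/def2-SVP. How far has S4-C8 come in each member? The share of its change in bond order that S4-C8 has made at the transition state of the trifluoromethyl member, 75%, is larger than that at the transition state of the ethoxy member, 60%. Where on the path do these saddle points stand? The transition state is late in both members. A bond order is one measure, and a distance is another, so what does the geometry say? S4-C8 at the transition state of the trifluoromethyl member, 2.65 Å, is longer than that bond at the transition state of the ethoxy member, 2.46 Å.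

And the S4-C8 distance at the transition state, does it go with the barrier?

In this pair the lower barrier in electronic energy above the reactant at its lowest located minimum at ωB97M-V/def2-TZVP//B3LYP-D3(BJ)/def2-SVP in the gas phase goes with the shorter S4-C8 distance at the transition state.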